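Read the drawing: `c1ccc(Cn2ccc3c(OC4CCNCC4)nc[n:1]c32)cc1.[CH3:4][Br:5]>>c1ccc(Cn2ccc3c(OC4CCNCC4)nc[n+:1]([CH3:4])c32)cc1.[Br-:5]`. N1 stands in the ring that holds two nitrogens. It carries no hydrogen and no substituent, and its two ring neighbours are a carbon bearing one hydrogen and the ring-fusion carbon bonded to the nitrogen with the benzyl group. The second nitrogen of that ring is bonded to the same hydrogen-bearing carbon and to the ring carbon that bears the ether oxygen of the piperidine group. In the bromomethane, C4 carries three hydrogens and Br5. On the right of the drawing, N1 bears the methyl group and a formal positive charge, and Br5 is a bromide ion.

Between the two sides, N1-C4 forms and C4-Br5 breaks. The step is a substitution of halide by a pyridine-type nitrogen.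

How high is the barrier of this step? And how far does that number move with the kind of energy and with the zero of the count?

Now the energies: gas-phase electronic energy is meant, counted from the separated molecules, unless noted. Behind the structures and energies stands OrbMol v2, a neural network potential. For this saddle point the computation finds a 26.8 kcal/mol barrier, in electronic energy, above the separated molecules. A single initial conformer stands behind the barrier.

What becomes of that number in free energy? In the treatment of low modes after Grimme, the entropy of each vibration lies between that of a harmonic oscillator and that of a free rotor, closer to the rotor the softer the vibration, while zero-point energy and enthalpy stay harmonic. Free energy (low modes after Grimme, at 298 K and 1 atm) in place of electronic energy lifts the barrier measured from the isolated molecules by 13.2 kcal/mol. The step then carries a 40.0 kcal/mol barrier, in free energy, above the separate molecules.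

Two reactants stand on the left of the drawing, and they offer a second zero for the count. How far apart do the two zeros lie? Counting from the two partners' complex instead of the separated molecules puts 6.6 kcal/mol on the electronic barrier. The same saddle point has a 33.4 kcal/mol barrier, in electronic energy, above the two partners' complex. In free energy it has a 34.6 kcal/mol barrier, in free energy, above the complex of both partners. The potential was trained to match ωB97M-V with def2-TZVPD.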